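Let us begin with the drawing, and read it slowly: `C[C-:5]([N+:6](C1CC1)=[CH2:4])/[CH:7]=[C:2](/C)[CH3:1]>>C/[C:5]([N:6](C1CC1)[CH3:4])=[CH:7]/[C:2](C)=[CH2:1]`. What sits around the reacting atoms on the left side? N6 carries a cyclopropyl ring and a positive formal charge, and it is joined to two carbons. One is C4, a methylene end, double-bonded to N6. The other is C5, which has the negative formal charge and carries a methyl group and C7. C7 is double-bonded to C2, and C2 carries two methyl groups. One of those methyl groups is C1, and it holds the hydrogen H1.

Now look at the right side. Where has H1 gone? It stands on C4, and C4 is a methyl group on N6. So H1-C1 breaks and H1-C4 forms. C1-C2 rises to a double bond, C7-C5 rises to a double bond, C2-C7 drops to a single bond and N6-C4 drops to a single bond. Both formal charges are gone on this side.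

The step drawn here, read from left to right, is a [1,6] shift of hydrogen from a methyl group, cis to the dipole on the far carbon of the vinyl group, to the methylene end of a vinyl azomethine ylide, giving an N-methyl-1-aminodiene.

So how high is the barrier? One saddle point can be quoted with several numbers, which leaves you two questions. From which starting point do you count? And what happens to the number when the energy comes from another level on the same geometries?

You need a convention to begin with. For this case, energies are given in electronic energy at ωB97M-V/def2-TZVP//B3LYP-D3(BJ)/def2-SVP in the gas phase and a barrier is counted from the reactant at its lowest located minimum, unless something else is named. Counted that way, the step has a barrier of 7.7 kcal/mol in electronic energy above the reactant at its lowest located minimum at ωB97M-V/def2-TZVP//B3LYP-D3(BJ)/def2-SVP in the gas phase.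

Take the starting point next. Can you count from anywhere else? Yes, the end of the path offers a starting point of its own. Measured from there, the calculation gives a barrier of 4.2 kcal/mol in electronic energy above the minimum at the reactant end of the path at ωB97M-V/def2-TZVP//B3LYP-D3(BJ)/def2-SVP in the gas phase.

What about the level? Keep the structures and change the method for the energy. On the geometries optimised at B3LYP-D3(BJ)/def2-SVP, the saddle point's and those of the minima on both sides, the barrier in electronic energy above the reactant at its lowest located minimum in the gas phase comes to 5.2 kcal/mol at B3LYP-D3(BJ)/def2-SVP, 6.7 kcal/mol at B3LYP/6-31G(d), 8.6 kcal/mol at M06-2X/def2-TZVP, 5.8 kcal/mol at PBE0-D3(BJ)/def2-TZVP and 7.7 kcal/mol at ωB97M-V/def2-TZVP.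

How does each of three of these compare with the level that produced the geometries? With B3LYP-D3(BJ)/def2-SVP as the reference, B3LYP/6-31G(d)//B3LYP-D3(BJ)/def2-SVP gives a barrier, counted from the reactant at its lowest located minimum, that is 1.5 kcal/mol higher, in electronic energy in the gas phase. Next, with B3LYP-D3(BJ)/def2-SVP as the reference, M06-2X/def2-TZVP//B3LYP-D3(BJ)/def2-SVP gives a barrier, counted from the reactant at its lowest located minimum, that is 3.4 kcal/mol higher, in electronic energy in the gas phase. For the third, with B3LYP-D3(BJ)/def2-SVP as the reference, PBE0-D3(BJ)/def2-TZVP//B3LYP-D3(BJ)/def2-SVP moves the barrier, counted from the reactant at its lowest located minimum, by no more than 0.6 kcal/mol, in electronic energy in the gas phase: the two values count as about the same.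

Where does the step lead? It leads to `C=C(C)/C=C(/C)N(C)C1CC1`, the structure you read on the right. The path ends with a reaction energy of -25.6 kcal/mol in electronic energy between the minima at the two ends of the path at B3LYP-D3(BJ)/def2-SVP in the gas phase. The step has a reaction energy of -31.1 kcal/mol in electronic energy between the minima at the two ends of the path at ωB97M-V/def2-TZVP//B3LYP-D3(BJ)/def2-SVP in the gas phase.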